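`Clc1ccccc1[C:8]#[N+:2][O-:4].COC[C:5]#[CH:6]`

The ring to keep in view has five atoms, C8, N2 and O4 from one partner and C5 and C6 from the other, and it is the ring that the drawn reaction closes: `Clc1ccccc1[C:8]#[N+:2][O-:4].COC[C:5]#[CH:6]>>COC[c:5]1[c:8](-c2ccccc2Cl)[n:2][o:4][cH:6]1`. As drawn, from left to right, this step is a 1,3-dipolar cycloaddition of a nitrile oxide to an alkyne.

Take the left side. In `[O-:4][N+:2]#[C:8]c1ccccc1Cl` a benzene ring carries the carbon C8, with a chlorine on the ring position next to it. C8 is triple-bonded to N2, which carries a formal plus charge, and N2 is bonded to O4, which carries a formal minus charge. The other partner is `[CH:6]#[C:5]COC`. Its C5 and C6 are joined by a triple bond, C6 is the terminal carbon with its one hydrogen, and C5 carries the methoxymethyl group.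

Now the right side, `COC[c:5]1[cH:6][o:4][n:2][c:8]1-c1ccccc1Cl`. The chlorophenyl group stays on C8, the methoxymethyl group stays on C5, and the hydrogen stays on C6. Two bonds form: C8-C5 is a new bond between the two carbons, and O4-C6 closes the ring. Walking round that ring, C5 leads to C8, C8 to N2, N2 to O4, O4 to C6, and C6 back to C5. Nothing leaves, and every atom of both partners ends up in the one molecule.

For the numbers from here on, unless something else is named, barriers are counted from the complex of the two partners and given in electronic energy, in the gas phase, at B3LYP-D3(BJ)/def2-SVP. For the bonds, the bond orders are of Wiberg's kind, in the IAO basis.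

Watch C8-C5 and O4-C6, the two bonds that the drawing adds. At 3% of the stretch of the path in which the bonds change, the electronic energy at B3LYP-D3(BJ)/def2-SVP in the gas phase is 12.7 kcal/mol above the complex of the two partners, with C8-C5 at 2.57 Å (bond order 0.07), O4-C6 at 2.45 Å (0.07).

Where does the transition state lie? The transition state lies at 27% of the stretch of the path in which the bonds change. How high does it stand? The calculation gives a barrier that comes to 17.8 kcal/mol above the complex of the two partners, in electronic energy at B3LYP-D3(BJ)/def2-SVP in the gas phase. Beside that figure stands a barrier that comes to 20.3 kcal/mol above the complex of the two partners, in electronic energy at ωB97M-V/def2-TZVP//B3LYP-D3(BJ)/def2-SVP in the gas phase.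

Is this transition state early or late? Early or late is judged here by the bond orders: on average the two forming bonds have come 20% of their way at the transition state (early under 40%, late over 60%), which makes it early; the place on the way, in per cent of the stretch, is a second measure. Along the path the bonds change in one stage.

Now C8-C5 and O4-C6 at that same place: at 27% of the stretch of the path in which the bonds change, the electronic energy at B3LYP-D3(BJ)/def2-SVP in the gas phase is 17.8 kcal/mol above the complex of the two partners, with C8-C5 at 2.28 Å (bond order 0.25), O4-C6 at 2.23 Å (0.23). The point at 27% of that stretch is not the path's end: its energy stands 88.9 kcal/mol above the minimum at the product end of the path. Across the whole step the calculation has a reaction energy that comes to -71.1 kcal/mol between the minima at the two ends of the path, in electronic energy at B3LYP-D3(BJ)/def2-SVP in the gas phase.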